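What can be read off the drawing before any energy is asked for? The diene `Cl[C:2]1=[CH:5]C[CH:7]=[CH:3]1` is a five-membered carbon ring with chlorine on C2, next to the terminus C5; the other terminus, C7, has C3 as its neighbour. The partner `[O:9]=[CH:6]C(F)(F)F` is an aldehyde whose carbonyl carbon C6 bears a trifluoromethyl group. C5-C6 forms and C7-O9 forms. C2-C3 rises to a double bond, and C2-C5, C3-C7 and C6-O9 drop to single bonds. The reacting atoms make a ring of six at the transition state, and its shape is exo.

How high should the climb be? The forecaster reasoned that a carbonyl group is a poorer partner than an alkene. It reasoned that the trifluoromethyl group would pull density from C6 and so make this carbon ready to be attacked. The diene was expected to cost little to bring into shape, since its ring fixes the reactive arrangement. The chlorine was expected to matter little. For the reaction energy the forecaster argued that a strong carbonyl double bond must be given up, and that the bicyclic product would carry a penalty of its own.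

A barrier needs a convention: barriers are counted from the separated molecules; unless something else is named they are given in electronic energy, in the gas phase, at ωB97M-V/def2-TZVP//B3LYP-D3(BJ)/def2-SVP. With that fixed, the saddle point shows a barrier of 11.4 kcal/mol in electronic energy above the separated molecules at ωB97M-V/def2-TZVP//B3LYP-D3(BJ)/def2-SVP in the gas phase. The blind forecast of 19.0 kcal/mol for the barrier in electronic energy above the separated molecules at ωB97M-V/def2-TZVP//B3LYP-D3(BJ)/def2-SVP in the gas phase came out 7.6 kcal/mol too high. The product side comes with a reaction energy in electronic energy between the separate, relaxed molecules of the two sides at ωB97M-V/def2-TZVP//B3LYP-D3(BJ)/def2-SVP in the gas phase that comes to -20.8 kcal/mol. As to this energy, the blind forecast of -16.0 kcal/mol for the reaction energy in electronic energy between the separate, relaxed molecules of the two sides at ωB97M-V/def2-TZVP//B3LYP-D3(BJ)/def2-SVP in the gas phase came out 4.8 kcal/mol too high.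

From where else can one count? The two partners form a complex, and from it the same saddle point has a barrier of 17.0 kcal/mol in electronic energy above the complex of the two partners at ωB97M-V/def2-TZVP//B3LYP-D3(BJ)/def2-SVP in the gas phase.

What does the choice of level do on unchanged geometries? Here keeping the structures of the saddle point and of the minima on both sides as B3LYP-D3(BJ)/def2-SVP gave them, the barrier in electronic energy above the separated molecules in the gas phase is 6.2 kcal/mol at B3LYP-D3(BJ)/def2-SVP, 10.1 kcal/mol at M06-2X/6-311+G(d,p), 12.2 kcal/mol at M06-2X/def2-TZVP and 11.4 kcal/mol at ωB97M-V/def2-TZVP.

Does a surrounding medium change the number? For the polar case, going from the gas phase to the SMD (solvation model based on density) continuum model of acetonitrile at B3LYP-D3(BJ)/def2-SVP, in electronic energy, moves the barrier, counted from the separated molecules, by 0.0 kcal/mol, which counts as about the same. For the other medium, going from the gas phase to the SMD (solvation model based on density) continuum model of toluene at B3LYP-D3(BJ)/def2-SVP, in electronic energy, moves the barrier, counted from the separated molecules, by 0.4 kcal/mol, which counts as about the same.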